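How far does the barrier of `C[C:3](C)(/[CH:7]=[CH:1]/c1ccccc1F)[O:2][C:6]#[N:8]>>C[C:3](C)=[CH:7][C@H:1](c1ccccc1F)[N:8]=[C:6]=[O:2]` differ from one level of theory to the next?

Start with the bonds: N8-C1 has to form and O2-C3 has to break. The nitrogen N8 of the cyano group ends up on C1, the carbon that bears the fluorophenyl ring, and the oxygen O2 leaves C3, the carbon with the two methyl groups. Along the carbon chain, C7-C1 drops to a single bond and C3-C7 rises to a double bond. Around C6, C6-O2 rises to a double bond and the triple bond N8-C6 becomes a double bond. As drawn, from left to right, this step is a [3,3]-sigmatropic rearrangement of an allylic cyanate or thiocyanate to an isocyanate or isothiocyanate. At the saddle point the reacting atoms O2, C3, C7, C1, N8 and C6 form a ring of six atoms.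

That saddle point and the minima on both sides were optimised at B3LYP-D3(BJ)/def2-SVP in gas phase. Every other level is a single point on those same structures. Three questions are open. How high is the barrier at each level? What does each level give for the energy of the whole step? And how far does each single point lie from the level that found the structures?

Energies are given in electronic energy at B3LYP-D3(BJ)/def2-SVP in the gas phase and a barrier is counted from the reactant at its lowest located minimum, unless something else is named. Begin with the level that found the structures, where the calculation gives a barrier of 9.2 kcal/mol at B3LYP-D3(BJ)/def2-SVP in the gas phase, in electronic energy, above the reactant at its lowest located minimum. The same functional with its dispersion term removed comes to a barrier of 12.0 kcal/mol at B3LYP/def2-SVP//B3LYP-D3(BJ)/def2-SVP in the gas phase, in electronic energy, above the reactant at its lowest located minimum. A second functional, with a dispersion term in place, yields a barrier of 13.1 kcal/mol at PBE0-D3(BJ)/def2-SVP//B3LYP-D3(BJ)/def2-SVP in the gas phase, in electronic energy, above the reactant at its lowest located minimum. A third functional, on another basis set, brings a barrier of 17.6 kcal/mol at M06-2X/6-311+G(d,p)//B3LYP-D3(BJ)/def2-SVP in the gas phase, in electronic energy, above the reactant at its lowest located minimum. That third functional on one further basis set gives a barrier of 17.7 kcal/mol at M06-2X/def2-TZVP//B3LYP-D3(BJ)/def2-SVP in the gas phase, in electronic energy, above the reactant at its lowest located minimum.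

Now the whole step, from reactant to product. The level of the structures assigns it a -25.0 kcal/mol reaction energy at B3LYP-D3(BJ)/def2-SVP in the gas phase, in electronic energy, between the reactant and the product, each at its lowest located minimum. With the dispersion term removed, the calculation assigns a -24.3 kcal/mol reaction energy at B3LYP/def2-SVP//B3LYP-D3(BJ)/def2-SVP in the gas phase, in electronic energy, between the reactant and the product, each at its lowest located minimum. The second functional yields a -27.2 kcal/mol reaction energy at PBE0-D3(BJ)/def2-SVP//B3LYP-D3(BJ)/def2-SVP in the gas phase, in electronic energy, between the reactant and the product, each at its lowest located minimum. The third functional brings a -19.7 kcal/mol reaction energy at M06-2X/6-311+G(d,p)//B3LYP-D3(BJ)/def2-SVP in the gas phase, in electronic energy, between the reactant and the product, each at its lowest located minimum. On its further basis set it gives a -19.7 kcal/mol reaction energy at M06-2X/def2-TZVP//B3LYP-D3(BJ)/def2-SVP in the gas phase, in electronic energy, between the reactant and the product, each at its lowest located minimum.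

Next, set the barriers against the level of the structures, in the same order. Take the dispersion term by itself: at B3LYP-D3(BJ)/def2-SVP, in electronic energy, the D3(BJ) dispersion term lowers the barrier, counted from the reactant at its lowest located minimum, by 2.8 kcal/mol. For the second functional, in electronic energy in the gas phase, the change from B3LYP-D3(BJ)/def2-SVP to PBE0-D3(BJ)/def2-SVP//B3LYP-D3(BJ)/def2-SVP raises the barrier, counted from the reactant at its lowest located minimum, by 3.9 kcal/mol. For the third functional, in electronic energy in the gas phase, the change from B3LYP-D3(BJ)/def2-SVP to M06-2X/6-311+G(d,p)//B3LYP-D3(BJ)/def2-SVP raises the barrier, counted from the reactant at its lowest located minimum, by 8.4 kcal/mol. On its further basis set, in electronic energy in the gas phase, the change from B3LYP-D3(BJ)/def2-SVP to M06-2X/def2-TZVP//B3LYP-D3(BJ)/def2-SVP raises the barrier, counted from the reactant at its lowest located minimum, by 8.5 kcal/mol.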